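`C[S:4]Cc1cccc(Cl)c1.N#C[CH2:8][Br:5]`

Two bonds to track in this one, S4-C8 to make and C8-Br5 to break, and the whole change is written out in `C[S:4]Cc1cccc(Cl)c1.N#C[CH2:8][Br:5]>>C[S@@+:4](Cc1cccc(Cl)c1)[CH2:8]C#N.[Br-:5]`. As drawn, from left to right, this step is a bimolecular alkylation of a sulfide by an alkyl halide to a sulfonium salt.

Reading the left side: S4 is the sulfur of the sulfide, with two carbon neighbours, a methyl group and a methylene that leads to a benzene ring carrying chlorine in the meta position. C8 is a methylene bearing the cyano group and Br5. On the right side S4 holds three carbon neighbours, the methyl group, the benzylic methylene and C8, and carries a formal positive charge. Br5 stands alone as bromide with a formal negative charge. The charges balance: two neutral partners on the left, one cation and one anion on the right. Every other bond stays as drawn on both sides, including the carbon-nitrogen triple bond of the cyano group. The atoms to watch are therefore three, S4, C8 and Br5, and C8 sits in both changing bonds: it trades Br5 for S4 as a neighbour.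

Two bookkeeping notes for later me, ahead of any numbers. By bond order is meant the Wiberg bond order in the IAO basis. Also, what follows is electronic energy at B3LYP-D3(BJ)/ma-def2-SVP (with p functions on hydrogen) in a conductor-like polarizable continuum model of acetonitrile wherever nothing else is named, with each barrier counted from the complex of the two partners; the geometries were optimised in that medium too.

What I want from the path is plain: its height, and where S4, C8 and Br5 stand along it. Where does the transition state lie? The transition state comes at 49% of the stretch of the path in which the bonds change. How far have the two changing bonds moved in bond order there? The two forming and breaking bonds have made 48% of their change in bond order at the transition state, on average: by that measure (under 40% early, over 60% late) it is central; where it lies on the way, in per cent of the stretch, is another measure.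

Now the atoms themselves: S4 and C8 on the one side, C8 and Br5 on the other. 50% into the stretch of the path in which the bonds change, the electronic energy at B3LYP-D3(BJ)/ma-def2-SVP (with p functions on hydrogen) in a conductor-like polarizable continuum model of acetonitrile stands at 13.8 kcal/mol above the complex of the two partners; S4-C8 is 2.44 Å long (bond order 0.41), C8-Br5 is 2.53 Å long (0.41).

How high is the climb from the complex of the two partners? The calculation finds a barrier of 13.8 kcal/mol in electronic energy above the complex of the two partners at B3LYP-D3(BJ)/ma-def2-SVP (with p functions on hydrogen) in a conductor-like polarizable continuum model of acetonitrile. Beside it stands a barrier of 22.1 kcal/mol in electronic energy above the complex of the two partners at ωB97M-V/def2-TZVP//B3LYP-D3(BJ)/ma-def2-SVP (with p functions on hydrogen) in a conductor-like polarizable continuum model of acetonitrile. The path runs in one stage.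

Back to S4, C8 and Br5, at the next stop along the path. 97% into the stretch of the path in which the bonds change, the electronic energy at B3LYP-D3(BJ)/ma-def2-SVP (with p functions on hydrogen) in a conductor-like polarizable continuum model of acetonitrile stands at 0.8 kcal/mol above the complex of the two partners; S4-C8 is 1.96 Å long (bond order 0.86), C8-Br5 is 2.97 Å long (0.06). Careful: the point at 97% of that stretch is not the path's end: its energy stands 8.3 kcal/mol above the minimum at the product end of the path. Then comes a reaction energy in electronic energy between the minima at the two ends of the path at B3LYP-D3(BJ)/ma-def2-SVP (with p functions on hydrogen) in a conductor-like polarizable continuum model of acetonitrile that comes to -7.5 kcal/mol.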